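The ylide `[CH2:1]=[NH+:4][CH2-:7]` carries only hydrogens on its two end carbons, C1 and C7. Its middle atom N4 bears one hydrogen and a formal positive charge, and the formal negative charge is drawn on C7. The alkene `C/[CH:9]=[CH:6]\C1OCCO1` is drawn cis. Its carbon C9 bears a methyl group. Its carbon C6 bears a cyclic acetal group, a five-membered ring of two oxygens and three carbons, joined to C6 through the carbon between the two oxygens.

Which bonds must change? The reaction as drawn is `[CH2:1]=[NH+:4][CH2-:7].C/[CH:9]=[CH:6]\C1OCCO1>>C[C@H:9]1[CH2:1][NH:4][CH2:7][C@H:6]1C1OCCO1`. C1 joins C9 and C7 joins C6, so two new bonds form and a five-membered ring closes, made up of C1, C9, C6, C7 and N4. C1-N4 drops to a single bond, and C9-C6 drops to a single bond. In the product `C[C@H:9]1[CH2:1][NH:4][CH2:7][C@H:6]1C1OCCO1` the methyl group and the acetal group stand on the neighbouring ring carbons C9 and C6.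

Where do the paths part? Both start from the same two separated molecules, make the same two bonds and reach the same drawn product. They go by the names endo and exo, and on each the reacting atoms form a ring of five atoms at the transition state.

What might one expect from the structures alone? The forecaster thought that the exo approach would keep the methyl and acetal groups clear of the ylide. It reasoned that the endo approach would bring an acetal oxygen close to the polarised nitrogen-hydrogen bond of the ylide. It argued that this attractive contact would outweigh the price of tucking the groups in beside a ylide that carries only hydrogens. The forecaster expected that the endo path would have the lower barrier.

The level is ωB97M-V/def2-TZVP//B3LYP-D3(BJ)/def2-SVP in the gas phase, the energies are given in electronic energy and a barrier is counted from the separated molecules, unless something else is named. On the two barriers, the blind forecast that the endo path would have the lower barrier does not hold: the barrier in electronic energy above the separated molecules at ωB97M-V/def2-TZVP//B3LYP-D3(BJ)/def2-SVP in the gas phase on the endo path, -1.3 kcal/mol, and that on the exo path, -0.6 kcal/mol, are about the same.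

How far apart do the two barriers lie? The barrier in electronic energy above the separated molecules at ωB97M-V/def2-TZVP//B3LYP-D3(BJ)/def2-SVP in the gas phase of the exo path and that of the endo path lie 0.7 kcal/mol apart, which counts as about the same. The endo path and the exo path lie too close to name a winner.

What are the two forming bonds doing at each transition state? Bond orders are Wiberg bond orders in the IAO basis, at B3LYP-D3(BJ)/def2-SVP. On the endo path, the two new bonds compare like this: at the endo transition state, C1-C9 and C7-C6 are about equally far along. Turning to the exo path, C1-C9 and C7-C6 are about equally far along at the exo transition state. Along the reaction path, the transition state is early in both paths.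

And when the progress of the bonds on the two paths is set side by side? The two paths are about the same in the mean share of their change in bond order that the two forming bonds have made, the share of its change in bond order that C1-C9 has made, the share of its change in bond order that C7-C6 has made and the synchronicity, all at the transition state.

What of the far end of each path, where the ring stands closed? The reaction energy in electronic energy between the separate, relaxed molecules of the two sides at ωB97M-V/def2-TZVP//B3LYP-D3(BJ)/def2-SVP in the gas phase on the endo path, -75.0 kcal/mol, and that on the exo path, -75.3 kcal/mol, are about the same.

One further view remains, the energies of the same two transition states at the level of the geometries themselves. The barrier in electronic energy above the separated molecules at B3LYP-D3(BJ)/def2-SVP in the gas phase on the exo path, -4.3 kcal/mol, is higher than that on the endo path, -5.4 kcal/mol.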